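A: Start from the drawing, `CC(=O)OC[CH:6](C)[CH:2]=[O:8]`. C6 carries a methyl group, a hydrogen, the formyl carbon C2 and a methylene group that leads on to the oxygen of the acetate ester. C2 bears H2 and the doubly bonded O8.

B: And the products?

A: Carbon monoxide, `[O+:8]#[C-:2]`, and the ester `CC(=O)OC[CH2:6]C`. The bond C6-H2 forms. The bond C2-H2 breaks, and the bond C6-C2 breaks as well. H2, C2 and C6 are the reacting atoms, and at the transition state they make a ring of three atoms.

B: What would somebody say who has only the structures?

A: The forecaster reasoned that the ester group could exert only a weak pull on C6, and that no neighbouring group would help. It reasoned that the hydrogen would have to pass through a three-centre arrangement, and that only the growing multiple bond of carbon monoxide would pay for the carbon-carbon bond. A very costly step was therefore expected.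

B: And the sequence?

A: The forecaster pictured H2 swinging toward C6 first, so C2-H2 was expected to change before C6-C2. The forecaster argued that C6-C2 would already be stretched and the formyl group distorted at the saddle point, so a late transition state was expected. One continuous run with no intermediate was expected too.

B: Then walk the path. Conventions first.

A: Two of them: energies are given in electronic energy at B3LYP-D3(BJ)/def2-SVP in the gas phase, unless something else is named, and a barrier is counted from the minimum at the reactant end of the path. Also, the bond orders are of Wiberg's kind, in the IAO basis.

B: Where do the three atoms stand on the way up?

A: Look at the distance from H2 to C6 and at the carbon-carbon bond: 24% into the stretch of the path in which the bonds change, the electronic energy at B3LYP-D3(BJ)/def2-SVP in the gas phase stands at 56.0 kcal/mol above the minimum at the reactant end of the path; C6-H2 is 2.31 Å long (bond order 0.01), C2-H2 is 1.12 Å long (0.83), C6-C2 is 2.14 Å long (0.69).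

B: How high is the top?

A: The calculation finds a barrier in electronic energy above the minimum at the reactant end of the path at B3LYP-D3(BJ)/def2-SVP in the gas phase that comes to 77.0 kcal/mol. On the same geometry there is a barrier in electronic energy above the minimum at the reactant end of the path at ωB97M-V/def2-TZVP//B3LYP-D3(BJ)/def2-SVP in the gas phase that comes to 81.8 kcal/mol.

B: So, on the height?

A: The blind forecast of 80.0 kcal/mol for the barrier in electronic energy above the minimum at the reactant end of the path at B3LYP-D3(BJ)/def2-SVP in the gas phase was 3.0 kcal/mol too high.

B: Where on the path does the top lie?

A: The transition state comes at 38% of the stretch of the path in which the bonds change. As to its position, the blind forecast that the transition state would be late does not hold: judged by how far the bond changes have come, the transition state is early.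

B: Which of the three bonds has moved on at that place?

A: At the transition state, C6-C2 is further along than C2-H2, and C6-C2 is further along than C6-H2 at the transition state.

B: Now past the top. What should I watch?

A: Watch H2 between its two carbons: 49% into the stretch of the path in which the bonds change, the electronic energy at B3LYP-D3(BJ)/def2-SVP in the gas phase stands at 57.8 kcal/mol above the minimum at the reactant end of the path; C6-H2 is 1.41 Å long (bond order 0.44), C2-H2 is 1.28 Å long (0.44), C6-C2 is 2.29 Å long (0.36).

B: Does that decide which breaking bond goes first?

A: Regarding the sequence of the two breaking bonds: the blind forecast that C2-H2 would change before C6-C2 along the path has the numbers leaning against it: they put C6-C2 ahead, though not by enough on every measure for a firm call.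

B: Any pause or second act on the way to the products?

A: About the shape of the path, the forecast that the path would run in one stage holds: the path has a single stage.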